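Notes to self on this ring, so I can rebuild the step later. Start with the drawing: `C[Si](C)(C)C[C@H:8]1[CH:5]=[CH:2][CH2:1][C:4](=O)[O:9]1`. The ring has six atoms: C8, C5, C2, C1, C4 and O9. C8 carries one hydrogen and the trimethylsilylmethyl group, and it is bonded to the ring oxygen O9. The silicon stands one methylene away from C8, outside the ring. C4 is the carbonyl carbon: it holds the exocyclic oxygen, the ring oxygen O9 and the ring methylene C1. The ring double bond lies between C2 and C5, with C5 attached to C8 and C2 attached to C1.

On the right of the arrow stand `[CH2:1]=[CH:2]/[CH:5]=[CH:8]\C[Si](C)(C)C` and `O=[C:4]=[O:9]`. The trimethylsilylmethyl group stays on C8 in the open-chain fragment, and C4 leaves with both of its oxygens. Comparing the two sides, C1-C4 breaks and C8-O9 breaks, and no new bond forms between atoms that were apart. The rest is a shift of bond order: C1-C2 rises to a double bond, C5-C8 rises to a double bond, O9-C4 rises to a double bond, and C2-C5 drops to a single bond.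

The step drawn here, read from left to right, is a retro-hetero-Diels-Alder loss of carbon dioxide from a 3,6-dihydro-2-pyranone to a diene.

What is open: where on the path does the transition state lie? Do the two breaking bonds go together or one after the other? How high is the barrier, and how do the two ends of the path compare in energy?

Conventions for these notes: the level is B3LYP-D3(BJ)/def2-SVP in the gas phase and the energies are given in electronic energy, unless something else is named; a barrier is counted from the minimum at the reactant end of the path. For the bonds, bond orders are Wiberg bond orders in the IAO basis and charges are IAO charges.

Now walk the path from the reactant end, with both eyes on the two bonds that must part, C1-C4 at the carbonyl carbon and C8-O9 at the ring oxygen. 24% into the stretch of the path in which the bonds change, the electronic energy at B3LYP-D3(BJ)/def2-SVP in the gas phase stands at 26.4 kcal/mol above the minimum at the reactant end of the path; C1-C4 is 1.55 Å long (bond order 0.91), C8-O9 is 1.93 Å long (0.61).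

Keep the same pair in view and go on to the top of the path. Where does the transition state lie? The transition state comes at 57% of the stretch of the path in which the bonds change, and judged by how far the bond changes have come, the transition state is central. The thing to read at that spot is the same pair of distances and bond orders. 57% into the stretch of the path in which the bonds change, the electronic energy at B3LYP-D3(BJ)/def2-SVP in the gas phase stands at 39.3 kcal/mol above the minimum at the reactant end of the path; C1-C4 is 1.74 Å long (bond order 0.65), C8-O9 is 2.33 Å long (0.19). At 57% of that stretch the path is not yet at its end: the energy there lies 38.4 kcal/mol above the minimum at the product end of the path. The calculation gives a reaction energy in electronic energy between the minima at the two ends of the path at B3LYP-D3(BJ)/def2-SVP in the gas phase that comes to 0.9 kcal/mol.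

How high is the barrier? This path has a barrier in electronic energy above the minimum at the reactant end of the path at B3LYP-D3(BJ)/def2-SVP in the gas phase that comes to 39.3 kcal/mol. Right beside it stands a barrier in electronic energy above the minimum at the reactant end of the path at ωB97M-V/def2-TZVP//B3LYP-D3(BJ)/def2-SVP in the gas phase that comes to 45.9 kcal/mol.

Back to the two breaking bonds: do they go together or one after the other? Along the path C8-O9 changes before C1-C4. At the saddle point itself, at the transition state, C1-C4 is less advanced than C8-O9. How many stages does the path have? The path has a single stage. To place each bond on the stretch, take its midpoint: C8-O9 reaches half of its change at 38% of the stretch of the path in which the bonds change, and C1-C4 reaches half of its change at 67% of that stretch.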